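What happens to the atoms in this borane adduct, and what barrier does the step have?

Start with the groups around the reacting atoms, in the reaction as drawn: `C[BH-:1](C)[O+:4]=[C:9](C)C1CCC1>>C[B:1](C)[O:4][C@@H:9](C)C1CCC1`. As drawn, from left to right, this step is a hydride shift from boron to carbon in the Lewis adduct of a borane and a carbonyl compound.

The left side is one molecule, and the right side holds the same atoms, with nothing lost and nothing added from outside. B1 carries two methyl groups, the hydrogen H1 and the oxygen O4. That is four bonds at boron, and the drawing gives boron a formal negative charge. O4 carries the formal positive charge and has two neighbours: B1 through a single bond and C9 through a double bond. C9 is the carbonyl carbon of the ketone part, and besides O4 it bears a methyl group and a cyclobutyl group. The cyclobutyl group is a four-membered ring of carbon atoms, and none of them has a label.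

Now read the changes from left to right. B1-H1 breaks. H1-C9 forms in the same step, and H1 stands on carbon on the right. C9-O4 drops to a single bond. B1-O4 is drawn as a single bond on both sides. The methyl groups on B1 stay on B1, and the methyl and cyclobutyl groups on C9 stay on C9.

The product is a neutral molecule, with neither formal charge left. B1 now has three neighbours, its two methyl groups and O4, and O4 links B1 to C9 through single bonds. C9 now bears the former H1 as its new partner, which gives it four different groups, and the drawing shows one defined configuration there.

Both barriers count from the reactant at its lowest located minimum, at B3LYP-D3(BJ)/def2-SVP in the gas phase, with geometries and harmonic frequencies of that level; in this class one molecule passes through the saddle point. Vibrations keep half a quantum each even at absolute zero: the zero-point energy; its change on the way to the saddle point goes into the barrier. The barrier goes from 13.3 kcal/mol in electronic energy to 12.8 kcal/mol with zero-point energy: by -0.5 kcal/mol. 177 reactions of the class are counted: their median correction is -0.9 kcal/mol, and four of five run from -1.2 kcal/mol to -0.7 kcal/mol. For a further reaction of the class: its electronic barrier less 0.9 kcal/mol, margin 0.3 kcal/mol: enough in at least four of five counted reactions. For this reaction the median correction gives 12.4 kcal/mol, the computed barrier 12.8 kcal/mol: a gap of 0.4 kcal/mol, outside the margin.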